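Look at which groups sit on the reacting atoms in `Fc1ccccc1[C:7]#[N+:1][S-:5].COC[C:8]#[CH:2]>>COC[c:8]1[s:5][n:1][c:7](-c2ccccc2F)[cH:2]1`. The left partner is a nitrile sulfide. Its carbon, C7, carries a benzene ring, and that ring has a fluorine on the carbon next to the one bonded to C7. C7 is joined by a triple bond to N1, which bears a formal plus charge, and N1 is joined to S5, which bears a formal minus charge. This chain of three atoms has an aryl-bearing carbon at one end and a sulfur with nothing else on it at the other.

The right partner is a small terminal alkyne. C2 is the end carbon and bears one hydrogen. C8 is the inner carbon and bears a methoxymethyl group, so one methylene stands between C8 and the ether oxygen.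

Now read the product, `COC[c:8]1[cH:2][c:7](-c2ccccc2F)[n:1][s:5]1`. It holds a five-membered ring with sulfur and nitrogen bonded to each other. In the product C7 is bonded to C2 and S5 to C8, so the aryl-bearing carbon has met the end of the alkyne and the sulfur has met the carbon with the methoxymethyl group. Two new bonds are needed for that, C7-C2 and S5-C8. N1 keeps both its neighbours, C7 and S5, and the formal charges of the left partner are gone in the product as drawn. Every atom of both partners is still there: the hydrogen stays on C2, the methoxymethyl group stays on C8, and the fluorinated benzene ring stays on C7.

Energies are electronic, at B3LYP-D3(BJ)/def2-SVP; the barrier is counted from the complex of the two partners; each number in a solvent rests on single points at the gas-phase geometries and is set against the gas phase; 0.5 kcal/mol or less counts as about the same. The calculation arrives at a barrier of 15.1 kcal/mol in the gas phase. In the conductor-like model acetonitrile raises the barrier by 0.3 kcal/mol and toluene raises it by 0.2 kcal/mol: both count as about the same as in the gas phase. In SMD acetonitrile raises the barrier by 0.2 kcal/mol and toluene raises it by 0.2 kcal/mol: both count as about the same as in the gas phase. The conductor-like model and SMD lie within 0.5 kcal/mol of each other in the barrier, for each solvent. By charge is meant the IAO charge. The labelled atoms are, as drawn, C7, N1 and S5 of the nitrile sulfide and C2 and C8 of the alkyne: C7-C2 and S5-C8 are the bonds that form, and the triple bonds C7-N1 and C2-C8 end up as bonds of the product's ring. At the transition state the labelled atoms bear about as much charge, signs aside, as at the reactant end of the path. In every 100 steps computed alike whose labelled atoms bear about as much charge, signs aside, at the transition state, acetonitrile in the conductor-like model lowers the barrier in 46, raises it in 18 and leaves it about the same in 36: this step belongs to the 36 with about the same barrier; in SMD acetonitrile leaves this step's barrier about the same.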